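Question: how far along its path does the saddle point of this step lie, and where does that place the step among the steps of its class?

The reaction as drawn, `[CH2:4]=[S+:5][O-:9].CO/[CH:7]=[CH:3]/C=O>>CO[C@@H:7]1[CH2:4][S:5][O:9][C@H:3]1C=O`, puts a methoxy group on C7 and a formyl group on C3, the two carbons of the alkene, while C4 is a methylene end with two hydrogens.

The step drawn here, read from left to right, is a 1,3-dipolar cycloaddition of a sulfine (a thiocarbonyl oxide) to an alkene.

The sulfine `[CH2:4]=[S+:5][O-:9]` is a chain of three atoms: the carbon C4, the sulfur S5 with a formal positive charge, and the oxygen O9 with a formal negative charge. C4 is joined to S5 by a double bond and S5 to O9 by a single bond, and neither S5 nor O9 bears a further group. The alkene `CO/[CH:7]=[CH:3]/C=O` has its double bond between C7 and C3, and each of these two carbons carries one hydrogen. The methoxy group is attached to C7 through its oxygen, and the formyl group is attached to C3 through its carbon. These two groups stand trans across the double bond as drawn, and both appear unchanged on the product side.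

Two bonds form. C4-C7 joins the methylene end of the sulfine to the carbon bearing the methoxy group, and O9-C3 joins the oxygen end of the sulfine to the carbon bearing the formyl group. In the same step, C4-S5 drops to a single bond and C7-C3 drops to a single bond. S5-O9 is drawn as a single bond on both sides of the reaction.

In the product `CO[C@@H:7]1[CH2:4][S:5][O:9][C@H:3]1C=O`, the ring runs C7, C4, S5, O9, C3 and back to C7. The formal charges on S5 and O9 are absent from this structure. C4 keeps its two hydrogens, S5 stands between C4 and O9, C7 bears the methoxy group, and C3 bears the formyl group. Both C7 and C3 are drawn as stereocentres. At the saddle point the reacting atoms form a ring of five atoms, and the shape is exo, with the formyl group's C=O s-cis to the reacting C7-C3 double bond.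

Energies are electronic, at B3LYP-D3(BJ)/def2-SVP in the gas phase, counted from the complex of the two partners; how far a bond has come means the share made of its change in Wiberg bond order between the path's two ends. 20.5 kcal/mol up to the saddle point, -24.3 kcal/mol from end to end of the path. The saddle point in numbers: C4-C7 1.91 Å (bond order 0.55) and O9-C3 2.46 Å (bond order 0.23). The 299 steps of its class, computed alike, have a median of 37% for how far the two forming bonds have come at the saddle point, and eight of ten lie between 33% and 39%; here it is 40% on the mean: this step lies at the upper edge of that span, within a point of its end. Halved at the median of their reaction energies, -30.6 kcal/mol, these steps show a median of 36% at the saddle points of the more downhill half and of 38% in the other half: in this class the bonds have come less far at the saddle points of the more downhill steps; this step is of the less downhill half. From class to class: of the 87 classes computed alike, the third whose median reaction energies are the most downhill (-107.9 kcal/mol to -31.5 kcal/mol) has its classes' saddle points at a median of 27%, the middle third 39%, the third at the uphill end (-9.5 kcal/mol to +39.7 kcal/mol) 51%; this step's class, at -30.6 kcal/mol, is of the middle third; for related steps textbooks know this direction, the more downhill the earlier the saddle point, as the Hammond postulate. On a next step of this step's class allow for 4 points to either side of the class's median: eight of ten or more of its steps lie within that; less far the more downhill that next step is. The def2-SVP basis is too small for the bonds of oxidised sulfur. With the geometries unchanged, a better level, ωB97M-V/def2-TZVP, gives this step a barrier of 29.3 kcal/mol and a reaction energy of -20.2 kcal/mol. At ωB97M-V/def2-TZVP the median reaction energy for this step's class would be about -27 kcal/mol in place of -30.6 kcal/mol.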